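What path does the step `O=[c:2]1[o:6][n:7][c:3](-[c:1]2ccc(-c3cccc(C(F)(F)F)c3)s2)[o:8]1>>O=[C:2]=[O:6].FC(F)(F)c1cccc(-c2cc[c:1]([N:7]=[C:3]=[O:8])s2)c1` take, and how high is its barrier?

C3 bears the thiophene ring through C1, the ring carbon next to sulfur. C3 lies in a five-membered ring between N7 and O8. On the other side of that ring, C2 carries the carbonyl oxygen and is bonded to O6 and O8, and O6 is bonded to N7. The ring thus holds three heteroatoms, O6, N7 and O8. The thiophene ring has a phenyl ring at its other carbon next to sulfur, and the trifluoromethyl group sits on that phenyl ring. As drawn, C1-N7 forms, while C1-C3, N7-O6 and C2-O8 break. C2 leaves with O6 and its carbonyl oxygen, and C3 stays bonded to N7 and O8.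

As drawn, from left to right, this step is a loss of carbon dioxide from a dioxazolone to an isocyanate (the Lossen type).

From the structures one would expect N7-O6 to be the softest spot of the ring. The forecaster reasoned that this bond would stretch first. The forecaster reasoned that C2-O8 would then follow as C2 moved toward a linear carbon dioxide unit. It thought that nitrogen would have to become electron-deficient and nitrene-like before the thienyl group at C1 had a reason to slide from C3 onto N7. The forecaster assumed that the migration would be deferred. The forecaster expected a transition state midway along the ring opening, with C1-N7 still unformed there. A second stage would then form C1-N7. The forecaster argued that a very stable leaving fragment should keep the barrier moderate.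

To follow the path, energies are given in electronic energy at B3LYP-D3(BJ)/def2-SVP in the gas phase and a barrier is counted from the minimum at the reactant end of the path, unless something else is named. The bond orders are of Wiberg's kind, in the IAO basis and the charges are IAO charges. The atoms to read are C1 and N7, then O6 and O8. 2% into the stretch of the path in which the bonds change, the electronic energy at B3LYP-D3(BJ)/def2-SVP in the gas phase stands at 11.1 kcal/mol above the minimum at the reactant end of the path; C1-N7 is 2.36 Å long (bond order 0.02), C1-C3 is 1.48 Å long (1.03), N7-O6 is 1.47 Å long (0.94), C2-O8 is 1.52 Å long (0.83).

Where does the transition state lie? The transition state comes at 33% of the stretch of the path in which the bonds change.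

How high is it? The calculation arrives at a barrier that comes to 43.5 kcal/mol above the minimum at the reactant end of the path, in electronic energy at ωB97M-V/def2-TZVP//B3LYP-D3(BJ)/def2-SVP in the gas phase. Beside it stands a barrier that comes to 39.9 kcal/mol above the minimum at the reactant end of the path, in electronic energy at B3LYP-D3(BJ)/def2-SVP in the gas phase. The blind forecast of 31.0 kcal/mol for the barrier in electronic energy above the minimum at the reactant end of the path at B3LYP-D3(BJ)/def2-SVP in the gas phase was 8.9 kcal/mol too low.

As for the four bonds at that point, the blind forecast that the transition state would be central holds: at the transition state the four forming and breaking bonds stand, on average, at 44% of their change in bond order; under 40% counts as early and over 60% as late, so it is central; the per cent of the stretch measures something else, the place on the way.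

Do the bonds change together or one after the other? The blind forecast that N7-O6 would change before C1-N7 along the path holds: along the path C1-N7 lags behind N7-O6. For C2-O8 and N7-O6, C2-O8 has made half of its change by 19% of the stretch of the path in which the bonds change, and N7-O6 has made half of its change by 26% of that stretch. By this measure C2-O8 leads, so the forecaster's guess that it would follow N7-O6 does not hold. For C1-N7 and C1-C3, C1-N7 has made half of its change by 57% of that stretch, and C1-C3 has made half of its change by 66% of that stretch.

Now the shape of the path. The blind forecast that the path would run in two stages does not hold: the path has a single stage.

The bonds at C1 are the ones to read at the next point. 50% into the stretch of the path in which the bonds change, the electronic energy at B3LYP-D3(BJ)/def2-SVP in the gas phase stands at 32.5 kcal/mol above the minimum at the reactant end of the path; C1-N7 is 1.89 Å long (bond order 0.45), C1-C3 is 1.53 Å long (0.77), N7-O6 is 2.23 Å long (0.08), C2-O8 is 2.28 Å long (0.08).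

The path goes on beyond the point at 50% of that stretch: the energy there is still 76.8 kcal/mol above the minimum at the product end of the path. The calculation gives a reaction energy that comes to -44.3 kcal/mol between the minima at the two ends of the path, in electronic energy at B3LYP-D3(BJ)/def2-SVP in the gas phase.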